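Start at the board, and read what sits on the reacting atoms in `FC(F)[CH2:5][OH:3].COC(=O)C[N:9]=[CH2:2]>>FC(F)[CH:5]=[O:3].COC(=O)C[NH:9][CH3:2]`. On the left you have C5, which carries the oxygen O3 with its hydrogen H3, the hydrogen H5, a second hydrogen and the difluoromethyl group. On the right you have C2, a methylene end doubly bonded to N9, and N9 carries a methylene group joined to the ester group. The step drawn here, read from left to right, is an uncatalysed transfer of two hydrogens from an alcohol to an imine. Which bonds must change? You can see that H5-C5 and O3-H3 break, while H5-C2 and H3-N9 form. You can also see that C5-O3 rises to a double bond and C2-N9 drops to a single bond.

What would you forecast from these structures alone? The forecaster reasoned that the difluoromethyl group on C5 would make H5 a poor hydride donor and raise the barrier. The forecaster thought that H3 would be the more mobile partner. It reasoned that H3 moving toward N9 would make C5 a better hydride donor, so H3-N9 should change before H5-C5. The forecaster expected the transfer of H5 to be the harder part, which should make the transition state central. It pictured one passage in a single stage with no intermediate.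

Now walk along the path. Unless something else is named, barriers are counted from the complex of the two partners and given in electronic energy, in the gas phase, at B3LYP-D3(BJ)/def2-SVP. The charges are IAO charges and the bond orders are of Wiberg's kind, in the IAO basis. In the computed path, keep your eye on H3 and H5: 4% into the stretch of the path in which the bonds change, the electronic energy at B3LYP-D3(BJ)/def2-SVP in the gas phase stands at 11.6 kcal/mol above the complex of the two partners; H5-C2 is 1.93 Å long (bond order 0.05), H3-N9 is 1.63 Å long (0.15), H5-C5 is 1.11 Å long (0.88), O3-H3 is 0.99 Å long (0.72).

Where does the transition state lie? The transition state lies at 46% of the stretch of the path in which the bonds change. The blind forecast that the transition state would be central holds: judged by how far the bond changes have come at the transition state, 50% on average (under 40% early, over 60% late), the transition state is central; the per cent of the stretch says where it lies on the way, which is another measure.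

How high is that saddle? The calculation gives a barrier of 35.7 kcal/mol at ωB97M-V/def2-TZVP//B3LYP-D3(BJ)/def2-SVP in the gas phase, in electronic energy, above the complex of the two partners. On the path itself you have a barrier of 28.6 kcal/mol at B3LYP-D3(BJ)/def2-SVP in the gas phase, in electronic energy, above the complex of the two partners. The blind forecast of 30.0 kcal/mol for the barrier in electronic energy above the complex of the two partners at B3LYP-D3(BJ)/def2-SVP in the gas phase was 1.4 kcal/mol too high, which counts as a hit.

Now compare H3-N9 with H5-C5 at the saddle. H3-N9 is further along than H5-C5 at the transition state. On the sequence of these two bonds, the blind forecast that H3-N9 would change before H5-C5 along the path has the numbers leaning in its favour: they put H3-N9 ahead, though not by enough on every measure for a firm call.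

How many stages does the path run through? The forecast that the path would run in one stage holds: the path runs in one stage.

Look at the same four bonds on the other side of the saddle: 95% into the stretch of the path in which the bonds change, the electronic energy at B3LYP-D3(BJ)/def2-SVP in the gas phase stands at 8.8 kcal/mol above the complex of the two partners; H5-C2 is 1.12 Å long (bond order 0.86), H3-N9 is 1.02 Å long (0.87), H5-C5 is 1.88 Å long (0.07), O3-H3 is 1.89 Å long (0.04). From the point at 95% of that stretch the energy has 7.2 kcal/mol yet to fall to the minimum at the product end of the path. The step has a 1.6 kcal/mol reaction energy at B3LYP-D3(BJ)/def2-SVP in the gas phase, in electronic energy, between the minima at the two ends of the path.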